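How high is the barrier of the step `[CH3:4][OH:6].c1ccc(/[CH:5]=[N:1]/c2ncco2)cc1>>[CH2:4]=[O:6].c1ccc([CH2:5][NH:1]c2ncco2)cc1` at each level applied to one set of structures, and how far does each value lie from the value at the level of the geometry?

H4-C5 forms and H6-N1 forms; H4-C4 breaks and O6-H6 breaks. C4-O6 rises to a double bond and C5-N1 drops to a single bond. Both hydrogens come from the alcohol `[CH3:4][OH:6]`: H4 sits on its carbon C4 and H6 on its oxygen O6. The imine `[CH:5](=[N:1]\c1ncco1)/c1ccccc1` takes them at C5, which carries the phenyl ring, and at N1, which carries the five-membered ring with its own nitrogen and oxygen. The products are `C=O` and the amine `c1ccc(CNc2ncco2)cc1`. As drawn, from left to right, this step is an uncatalysed transfer of two hydrogens from an alcohol to an imine.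

The saddle point and the minima on both sides were optimised at B3LYP-D3(BJ)/def2-SVP, and every other level is a single point on those geometries. What barrier does each level give? What reaction energy does each level give? How large is each shift against the geometry's own level?

Barriers are counted from the separated molecules; unless something else is named they are given in electronic energy, in the gas phase, at B3LYP-D3(BJ)/def2-SVP. The starting value is a 22.4 kcal/mol barrier in electronic energy above the separated molecules at B3LYP-D3(BJ)/def2-SVP in the gas phase. The first single point, with a new basis set, gives a 27.7 kcal/mol barrier in electronic energy above the separated molecules at B3LYP-D3(BJ)/def2-TZVP//B3LYP-D3(BJ)/def2-SVP in the gas phase. Another functional enters with a 31.0 kcal/mol barrier in electronic energy above the separated molecules at M06-2X/6-311+G(d,p)//B3LYP-D3(BJ)/def2-SVP in the gas phase. Keeping that functional and changing the basis set, the calculation has a 31.3 kcal/mol barrier in electronic energy above the separated molecules at M06-2X/def2-TZVP//B3LYP-D3(BJ)/def2-SVP in the gas phase. A third functional brings a 30.7 kcal/mol barrier in electronic energy above the separated molecules at ωB97M-V/def2-TZVP//B3LYP-D3(BJ)/def2-SVP in the gas phase.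

Now the two sides of the reaction. The step comes with a reaction energy of -0.5 kcal/mol in electronic energy between the separate, relaxed molecules of the two sides at B3LYP-D3(BJ)/def2-SVP in the gas phase. The single points give a reaction energy of 1.8 kcal/mol in electronic energy between the separate, relaxed molecules of the two sides at B3LYP-D3(BJ)/def2-TZVP//B3LYP-D3(BJ)/def2-SVP in the gas phase and a reaction energy of 0.4 kcal/mol in electronic energy between the separate, relaxed molecules of the two sides at M06-2X/6-311+G(d,p)//B3LYP-D3(BJ)/def2-SVP in the gas phase. Next stand a reaction energy of 1.1 kcal/mol in electronic energy between the separate, relaxed molecules of the two sides at M06-2X/def2-TZVP//B3LYP-D3(BJ)/def2-SVP in the gas phase and a reaction energy of -1.3 kcal/mol in electronic energy between the separate, relaxed molecules of the two sides at ωB97M-V/def2-TZVP//B3LYP-D3(BJ)/def2-SVP in the gas phase.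

Now the shifts of the barrier, in the same order of levels. For the first single point, set against B3LYP-D3(BJ)/def2-SVP, B3LYP-D3(BJ)/def2-TZVP//B3LYP-D3(BJ)/def2-SVP raises the barrier, counted from the separated molecules, by 5.3 kcal/mol, both in electronic energy in the gas phase. For the next one, set against B3LYP-D3(BJ)/def2-SVP, M06-2X/6-311+G(d,p)//B3LYP-D3(BJ)/def2-SVP raises the barrier, counted from the separated molecules, by 8.6 kcal/mol, both in electronic energy in the gas phase. With the change of basis set, set against B3LYP-D3(BJ)/def2-SVP, M06-2X/def2-TZVP//B3LYP-D3(BJ)/def2-SVP raises the barrier, counted from the separated molecules, by 8.9 kcal/mol, both in electronic energy in the gas phase. For the third functional, set against B3LYP-D3(BJ)/def2-SVP, ωB97M-V/def2-TZVP//B3LYP-D3(BJ)/def2-SVP raises the barrier, counted from the separated molecules, by 8.3 kcal/mol, both in electronic energy in the gas phase.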